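`Clc1ccc([NH2+:8][BH3-:1])cc1.C[C:7](C(F)(F)F)=[O:3]`

Two bonds have to form, H8-O3 and H1-C7, and two have to break, H8-N8 and B1-H1, in this step: `Clc1ccc([NH2+:8][BH3-:1])cc1.C[C:7](C(F)(F)F)=[O:3]>>Clc1ccc([NH:8][BH2:1])cc1.C[C@@H:7](C(F)(F)F)[OH:3]`. The step drawn here, read from left to right, is a transfer of two hydrogens from an amine borane to a carbonyl group. I take the left side atom by atom. N8 carries the chlorophenyl ring, with chlorine para to N8, and it also carries B1, H8 and one further hydrogen. N8 bears the formal plus charge. B1 bears the formal minus charge and holds H1 and two further hydrogens. The partner is a ketone: C7 carries a methyl group and the trifluoromethyl group, and C7 is double bonded to O3. Now the right side. The former H1 stands on C7, the former H8 stands on O3, and C7-O3 drops to a single bond. C7 then has four different groups: methyl, trifluoromethyl, the former H1 and O3. The hydrogen from boron goes to carbon, and the hydrogen from nitrogen goes to oxygen. B1 and N8 stay joined, and the chlorophenyl ring stays on N8. Two things stay open: where the saddle point lies along the way, and how the four bond changes run against each other. I want both from the path.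

For that I need a convention. Unless something else is named, an energy here is an electronic energy at B3LYP-D3(BJ)/def2-SVP in the gas phase, and a barrier is counted from the complex of the two partners. One more thing before I read any bond. The charges are IAO charges and the bond orders are of Wiberg's kind, in the IAO basis.

I watch the four bonds to H8 and H1. At 25% of the stretch of the path in which the bonds change the electronic energy at B3LYP-D3(BJ)/def2-SVP in the gas phase is 5.8 kcal/mol above the complex of the two partners, with H8-O3 at 1.60 Å (bond order 0.13), H1-C7 at 1.66 Å (0.20), H8-N8 at 1.05 Å (0.75), B1-H1 at 1.27 Å (0.73).

Where does the transition state lie? The transition state comes at 35% of the stretch of the path in which the bonds change. How high is that saddle point? The climb comes out as a barrier in electronic energy above the complex of the two partners at B3LYP-D3(BJ)/def2-SVP in the gas phase that comes to 6.6 kcal/mol. Beside it stands a barrier in electronic energy above the complex of the two partners at ωB97M-V/def2-TZVP//B3LYP-D3(BJ)/def2-SVP in the gas phase that comes to 10.9 kcal/mol.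

How far have the bond changes come at that point? Judged by how far the bond changes have come at the transition state, 32% on average (under 40% early, over 60% late), the transition state is early; the per cent of the stretch says where it lies on the way, which is another measure. Which has moved further there, B1-H1 or H8-N8? At the transition state, B1-H1 is further along than H8-N8.

Now H8 alone. Do H8-O3 and H8-N8 change together or one after the other? Along the path H8-O3 and H8-N8 change together. H1 has its own pair of bonds, B1-H1 and H1-C7. Where along the stretch does each of them change? B1-H1 is half changed at 38% of the stretch of the path in which the bonds change, and H1-C7 is half changed at 38% of that stretch. Along the path the bonds change in one stage.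

I go back to H8-O3 and H1-C7 once more. At 75% of the stretch of the path in which the bonds change the electronic energy at B3LYP-D3(BJ)/def2-SVP in the gas phase is 12.9 kcal/mol below the complex of the two partners, with H8-O3 at 0.98 Å (bond order 0.78), H1-C7 at 1.11 Å (0.83), H8-N8 at 1.83 Å (0.09), B1-H1 at 1.78 Å (0.09). The point at 75% of that stretch is not the path's end: its energy stands 12.7 kcal/mol above the minimum at the product end of the path. For the step as a whole the calculation gives a reaction energy in electronic energy between the minima at the two ends of the path at B3LYP-D3(BJ)/def2-SVP in the gas phase that comes to -25.6 kcal/mol.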